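I start with what the drawing shows. One molecule is `C=CC`, labelled `C[CH:6]=[CH2:9]`. C6 carries a methyl group and C9 is the open methylene end. The other molecule is `C/C=C\N`, labelled `C/[CH:1]=[CH:7]\[NH2:5]`. C1 carries a methyl group, C7 sits next to it, and N5 on C7 holds the hydrogen H5.

Now the product, `[H]/[N:5]=[CH:7]/[CH:1](C)[CH2:9][CH2:6]C`. I go through the bonds one by one. C1-C9 forms. H5-C6 forms. N5-H5 breaks. N5-C7 rises to a double bond. C7-C1 drops to a single bond. C6-C9 drops to a single bond. That makes six bonds that change in the same step.

I count the atoms involved: C1, C9, C6, H5, N5, C7. At the saddle point these reacting atoms form a ring of six atoms. Good, the step is clear.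

What is open now? How high is the barrier at the level where the geometries were optimised? How does the number move when I keep those geometries and change the level?

I fix the convention: what follows is electronic energy at B3LYP-D3(BJ)/def2-SVP in the gas phase wherever nothing else is named, with each barrier counted from the separated molecules.

For the geometry's own level the calculation gives a barrier of 25.3 kcal/mol in electronic energy above the separated molecules at B3LYP-D3(BJ)/def2-SVP in the gas phase.

Next I take the same functional with the dispersion term switched off. There the calculation gives a barrier of 32.5 kcal/mol in electronic energy above the separated molecules at B3LYP/def2-SVP//B3LYP-D3(BJ)/def2-SVP in the gas phase. Stated as a shift, at B3LYP-D3(BJ)/def2-SVP, in electronic energy, the D3(BJ) dispersion term lowers the barrier, counted from the separated molecules, by 7.2 kcal/mol.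

Then I turn to the other functional with its own basis set. Here the calculation gives a barrier of 32.9 kcal/mol in electronic energy above the separated molecules at ωB97M-V/def2-TZVP//B3LYP-D3(BJ)/def2-SVP in the gas phase. Against my starting number, going from B3LYP-D3(BJ)/def2-SVP to ωB97M-V/def2-TZVP//B3LYP-D3(BJ)/def2-SVP, in electronic energy in the gas phase, raises the barrier, counted from the separated molecules, by 7.5 kcal/mol.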